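Let us begin with what the forecaster could see, and what it could not. It had the structures, the bonds that change, the level, the medium and the question asked of it. It had no number from the calculation, and you start from the same place. Here is the reaction as drawn: `Clc1ccccc1[N:1]=[N+:8]=[N-:4].C1C[CH:7]=[CH:3]O1>>Clc1ccccc1[N:1]1[N:8]=[N:4][C@H:3]2OCC[C@@H:7]12`.

As drawn, from left to right, this step is a 1,3-dipolar cycloaddition of an azide to an alkene.

Partner A is `[N-:4]=[N+:8]=[N:1]c1ccccc1Cl`, which bears N1, N4 and N8, and partner B is `[CH:7]1=[CH:3]OCC1`, which bears C3 and C7.

Take a moment to read the labels. In partner A, N1 carries the aromatic ring with the chlorine on the neighbouring ring carbon. N8 is the middle nitrogen, with a formal plus charge, and N4 is the terminal nitrogen, with a formal minus charge. Partner B is a ring of five atoms. In it, C3 is bonded to the ring oxygen, and C7, the other alkene carbon, is bonded to a ring methylene.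

What must happen? N1-C7 forms and N4-C3 forms. C7-C3 drops to a single bond, and so does N1-N8. The product holds a ring of five atoms, with N1, N8, N4, C3 and C7 as its members.

What do the drawings leave open? They give no height for the barrier, no lengths for the forming bonds at the saddle point, and no position for that point along the path. So the forecaster had to reason its way there.

The forecaster assumed that the ring oxygen polarised the double bond. It mistook N4 for the better nucleophile, which in an azide is the substituted nitrogen, N1, and it reasoned that the oxygen-bearing C3 was the better electrophile. The forecaster expected N4-C3 to be the more advanced bond for that reason. It expected N1-C7 to stay the longer of the two because, by the same mistake, it took N1 for the less nucleophilic end of the azide.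

What about the look of the saddle point? The forecaster reasoned that both bonds would remain longer than the final single bonds. It pictured the azide as still nearly linear and the alkene carbons as only starting to pyramidalize. That picture should place the transition state early on the path.

And the height? The forecaster reasoned that the azide would have to bend on the way up. It thought that the polarised alkene should still react faster than a simple alkene would.

Now open the calculation. The path runs in one stage, and the saddle point on it has a single imaginary frequency of 387i cm-1.

How long are the forming bonds there? The optimised structure has N4-C3 measuring 2.12 Å at the transition state. The forecast of 2.10 Å for N4-C3 turned out 0.02 Å too short, which counts as a hit.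

At the other end of the azide you find N1-C7 measuring 2.16 Å. The forecast of 2.35 Å for N1-C7 turned out 0.19 Å too long.

Now look at the motion along the imaginary mode. Of the stretching of the two forming bonds in the imaginary mode, N4-C3 makes up 58%.

For scale, the path ends with N1-C7 measuring 1.46 Å at the product end of the path and N4-C3 measuring 1.49 Å.

How far have the bonds come at the saddle point? For that you need bond orders, and the charges are IAO charges and the bond orders are of Wiberg's kind, in the IAO basis, at B3LYP-D3(BJ)/def2-SVP. The bond order of N1-C7 at the transition state, 0.32, and that of N4-C3, 0.35, are about the same.

Next you find N1-N8 with a bond order of 1.34 at the transition state, C7-C3 with a bond order of 1.44 and N4-N8 with a bond order of 2.08.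

Progress can be stated bond by bond: N1-C7 has covered 33% of the way to its product bond order, and N4-C3 has covered 37% of the way to its product bond order. On average the two forming bonds stand at 35% of their change in bond order.

As for the position of the saddle point, the blind forecast that the transition state would be early holds: the saddle point is early.

Now we turn to energy, with one convention to carry along: the setting, unless another is named: electronic energy, ωB97M-V/def2-TZVP//B3LYP-D3(BJ)/def2-SVP, the gas phase, with a barrier measured from the separated molecules.

Start with the frontier orbitals of the separate partners. The gap from the HOMO of partner A to the LUMO of partner B at B3LYP-D3(BJ)/def2-SVP, 7.2 eV, is larger than the gap from the HOMO of partner B to the LUMO of partner A at B3LYP-D3(BJ)/def2-SVP, 4.5 eV.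

What does it cost to bring each partner into its saddle-point shape? The electronic distortion energy of partner B at B3LYP-D3(BJ)/def2-SVP in the gas phase, 7.4 kcal/mol, is smaller than that of partner A, 23.2 kcal/mol.

In those shapes the two partners meet with an electronic interaction energy of -18.7 kcal/mol between the two distorted partners at the transition state at B3LYP-D3(BJ)/def2-SVP in the gas phase.

The 23.2 kcal/mol of electronic energy to distort partner A, the 7.4 kcal/mol of electronic energy to distort partner B and the electronic interaction energy of -18.7 kcal/mol between them add up to the barrier of 11.9 kcal/mol in electronic energy above the separated molecules at B3LYP-D3(BJ)/def2-SVP in the gas phase.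

How high does the barrier come out across the methods? On the geometries optimised at B3LYP-D3(BJ)/def2-SVP, the saddle point's and those of the minima on both sides, the barrier in electronic energy above the separated molecules in the gas phase comes to 11.9 kcal/mol at B3LYP-D3(BJ)/def2-SVP, 17.1 kcal/mol at M06-2X/6-311+G(d,p), 12.2 kcal/mol at PBE0-D3(BJ)/def2-SVP, 16.6 kcal/mol at ωB97X-D/def2-SVP and 18.3 kcal/mol at ωB97M-V/def2-TZVP.

The blind forecast of 18.0 kcal/mol for the barrier in electronic energy above the separated molecules at ωB97M-V/def2-TZVP//B3LYP-D3(BJ)/def2-SVP in the gas phase turned out 0.3 kcal/mol too low, which counts as a hit.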